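The bonds to be made and broken are read from the step as drawn: `[N-:4]=[N+:2]=[O:6].O=C1C=CC(=O)N1C[CH:8]=[CH2:1]>>O=C1C=CC(=O)N1C[C@H:8]1[O:6][N:2]=[N:4][CH2:1]1`. As drawn, from left to right, this step is a 1,3-dipolar cycloaddition of nitrous oxide to an alkene. Two bonds have to be made, O6-C8 and N4-C1, and none is drawn as broken outright. On the left stand two molecules. One is nitrous oxide, an open chain of three atoms with N4 at one end, N2 in the centre and O6 at the other end; N4 bears a formal negative charge and N2 a formal positive charge. The other is an alkene whose reacting double bond joins C8 and C1. C1 is a methylene end, and C8 carries one hydrogen and a methylene link to the ring nitrogen of a maleimide, a five-membered imide ring with two carbonyl groups. On the right stands one molecule, whose new five-membered ring contains C8, O6, N2, N4 and C1. The orientation as drawn joins the oxygen end of nitrous oxide to the substituted alkene carbon and its nitrogen end to the methylene end. O6-N2 drops to a single bond, and C8-C1 drops to a single bond. The formal charges on N4 and N2 are absent from the product. C8 is a stereocentre in the product, with the configuration given in the drawn structure. Geometries, harmonic frequencies and energies are all computed at B3LYP-D3(BJ)/def2-SVP in the gas phase; in this class two molecules become one; each reaction energy is the difference between the separate, relaxed molecules of the two sides: what the product side has, less what the reactant side has. This step's reaction energy is -10.5 kcal/mol in electronic energy and -7.1 kcal/mol with zero-point energy: a correction of +3.4 kcal/mol. Zero-point energy is what vibrations hold even at absolute zero; one molecule made from two has more vibrations than the two had together. For the 22,029 computed steps of whatever class in which two molecules become one, the largest with 28 non-hydrogen atoms, the corrections centre on a median of +4.5 kcal/mol, with four in five between +3.4 kcal/mol and +5.6 kcal/mol; for a similar step of a class not counted here: add 4.5 kcal/mol to its electronic reaction energy; margin 1.1 kcal/mol. That margin comes from the classes counted, most of them cycloadditions, and holds less often outside them. Among 152 counted steps of this class the median correction is +3.0 kcal/mol; +2.5 kcal/mol to +3.4 kcal/mol holds four in five; the step told here stands at the upper end of that range. To estimate the reaction energy with zero-point energy of a further step of this class, add 3.0 kcal/mol to its electronic reaction energy and allow 0.5 kcal/mol, that range's farthest reach from its median; a margin here is on the correction alone, not on the reaction energy's own accuracy. For this step the coarser estimate is -6.0 kcal/mol, the computed value -7.1 kcal/mol: 1.1 kcal/mol away, inside the coarser rule's margin of 1.1 kcal/mol. The class's rule, worked likewise: -10.5 kcal/mol plus 3.0 kcal/mol gives -7.5 kcal/mol, 0.4 kcal/mol from the computed -7.1 kcal/mol, inside the class's margin of 0.5 kcal/mol; of the two the class's rule lands nearer.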